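The forecaster saw only the drawn structures, the bonds that change and the setting of the calculation; no energy, length or bond order was at hand. The reactants are the imine `[H]/[N:5]=[CH:3]\C` and the methoxy-bearing imine `[H]/N=[C:1](\C)[O:6]C`, and the product is the single molecule `[H]/N=[C:1](\C)[CH:3](C)[NH:5][O:6]C`. Read off the drawings, C1-C3 forms, O6-N5 forms and C1-O6 breaks, while C3-N5 drops to a single bond. The methoxy oxygen O6 is bonded to C1 in the reactant and to N5 in the product. The reacting atoms C1, C3, N5 and O6 close a ring of four atoms at the transition state.

The forecaster reasoned that two closed-shell molecules exchanging a sigma bond and a pi bond in a four-centre arrangement would find no favourable orbital match. It reasoned further that the polarity would be mismatched: two carbons that it thought electrophilic would have to join, and two lone-pair atoms would have to bond against their mutual repulsion. The forecaster judged the bond to be broken a strong one and the nitrogen-oxygen bond to be gained a weak one. A very high barrier was therefore expected. For the geometry, the forecaster pictured the methoxy group migrating onto N5, with a carbon-carbon bond that would be substantially developed, so C1-C3 was expected to be fairly short. The forecaster thought that O6-N5 would stay longer because that bond should be weak and the lone pairs should repel. The forecaster assumed that C1-O6 would be largely broken, and it concluded that the transition state should be late.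

Bond orders (Wiberg, IAO basis) and IAO charges are ours, at B3LYP-D3(BJ)/def2-SVP on the geometries of the RGD1 data set. The saddle point and the energies are that set's own: electronic energies at B3LYP-D3/TZVP in the gas phase, each side as the set optimised it, each molecule on its own. The set assigned the saddle point to this reaction with a trained classifier, and it reports no path followed from it at a DFT level.

The geometry of the four-membered ring comes before the energies. The optimised saddle point has C1-C3 measuring 1.78 Å at the transition state. For this carbon-carbon contact, the forecast of 1.75 Å for C1-C3 came out 0.03 Å too short, which counts as a hit. Across the ring the calculation finds O6-N5 measuring 1.91 Å. The forecast of 1.95 Å for O6-N5 came out 0.04 Å too long, which counts as a hit. The third side of the ring shows C1-O6 measuring 1.73 Å. The bond orders belong to the same picture: the ring carries a bond order of 0.61 for C1-C3, a bond order of 0.48 for O6-N5 and a bond order of 0.56 for C1-O6. The fourth side, the former double bond, has a bond order of 1.25 for C3-N5. Expressed as shares of each bond's change, C1-C3 has made 64% of its change in bond order, O6-N5 has made 50% of its change in bond order, and C1-O6 has made 49% of its change in bond order. Over the whole set, on average the three forming and breaking bonds stand at 54% of their change in bond order. On the position of the saddle point between the two sides, the blind forecast that the transition state would be late does not hold: the transition state is central.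

The energies complete the account. The step has a reaction energy that comes to 25.2 kcal/mol. The way back from the product meets a reverse barrier above the product that comes to 61.8 kcal/mol. In the forward direction the computed result is a barrier above the separate reactants that comes to 87.0 kcal/mol. Concerning this height, the blind forecast of 90.0 kcal/mol for the barrier came out 3.0 kcal/mol too high.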